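Here is my step, `N(CCC[C@@H](C)[N:5](CCC[CH2:6][Br:9])[C@@H]1CC=Nc2c1ccc(c2)Cl)(CC)CC>>C1=Nc2cc(Cl)ccc2[C@@H](C1)[N+:5]1(CCC[CH2:6]1)[C@H](C)CCCN(CC)CC.[Br-:9]`: how high is its barrier, and how long are the two changing bonds at the transition state?

The forecaster's first thought was that a neutral molecule should separate into opposite charges here. In the gas phase, it reasoned, nothing would ease those charges, so the transition state should be fairly high in energy.

Let us read the drawing before going on. The reaction is a cyclisation in which an amine expels bromide from its own chain. In the reactant, N5 carries three carbon substituents, and C6 bears Br9 and is joined to N5 through three methylene groups. The product is drawn with a five-membered ring around a positively charged nitrogen, and a bromide ion stands beside it. The new bond is N5-C6, and C6-Br9 breaks.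

The forecaster then weighed the factors on each side. It reasoned that bromide should be a good leaving group and that the amine should attack readily. It expected the ring closure to cost little, since no second molecule would have to come in. It also expected weak carbon-hydrogen contacts near the departing bromide to lower the barrier a little. The forecaster argued that the quaternary centre forming at N5 would oppose all this. It thought the benzylic ring would withdraw a slight amount of electron density from N5. Those two factors should keep N5-C6 long for a nitrogen-carbon contact. The forecaster expected C6-Br9 to be clearly stretched at the transition state, and it expected N5-C6 to remain longer there than in the product.

Now we can turn to the calculation. Both geometries and energies were taken from the neural network potential OrbMol v2. Counting starts at the path's first minimum, in gas-phase electronic energy.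

How high is the climb? The step has a barrier of 27.6 kcal/mol, and the blind guess of 23.5 kcal/mol for the barrier ended up 4.1 kcal/mol too low. Next comes a reaction energy of 5.3 kcal/mol, between the path's two minima, with the products together as an ion pair. The barrier rests on a single initial conformer.

Take the breaking bond next. The reactant has a C6-Br9 length of 1.95 Å at the reactant end of the path. The transition state has C6-Br9 at 2.54 Å at the transition state, and the guess of 2.60 Å for C6-Br9 proved 0.06 Å too long.

A second measure helps here. The bond orders are Wiberg's, computed with GFN2-xTB. The saddle point shows C6-Br9 with a bond order of 0.51 at the saddle point and N5-C6 with a bond order of 0.37.

That leaves the new bond. The product has N5-C6 of length 1.52 Å at the path's product end. The transition state has N5-C6 of length 2.00 Å at the saddle point, and the forecast of 2.10 Å for N5-C6 proved 0.10 Å too long. The potential was fitted to ωB97M-V/def2-TZVPD. The reaction energy is uphill only because nothing solvates the ions in the gas phase: in a polar solvent such a ring closure runs downhill, to the ammonium salt.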